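Read `O=[N:1][NH:3]C[C:8](=O)[NH2:4]` from its two ends. N3 carries a hydrogen, the nitroso nitrogen N1 and a methylene group. That methylene group leads to the carbonyl carbon C8, and C8 holds the amino nitrogen N4. One carbon atom thus stands between N3 and C8.

What has to change to reach `O=[C:8]1C[NH:3]1` and `O=[N:1][NH2:4]`? N3-C8 forms, and with the methylene carbon this gives a ring of three atoms in the lactam. N4-N1 forms and hands the nitroso group to the amino nitrogen. C8-N4 breaks and N3-N1 breaks. The two nitrogen atoms exchange their partners in the same step.

What shape does the saddle point take? The reacting atoms N1, N3, C8 and N4 form a ring of four atoms there. The saddle point and the minima on both sides of it were optimised at B3LYP-D3(BJ)/def2-SVP; each other level named below is a single point on those structures.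

Two questions are open. How high is the barrier of this exchange at the level of the geometries? And what do the other two levels say of the same saddle point?

A convention comes before any energy: energies are given in electronic energy at B3LYP-D3(BJ)/def2-SVP in the gas phase, unless something else is named, and a barrier is counted from the minimum at the reactant end of the path.

For the exchange of partners the calculation finds a barrier in electronic energy above the minimum at the reactant end of the path at B3LYP-D3(BJ)/def2-SVP in the gas phase that comes to 90.0 kcal/mol.

Next in the order of names is the level that lacks the dispersion term, and it yields a barrier in electronic energy above the minimum at the reactant end of the path at B3LYP/def2-SVP//B3LYP-D3(BJ)/def2-SVP in the gas phase that comes to 90.1 kcal/mol.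

The third level, with its own basis set, returns a barrier in electronic energy above the minimum at the reactant end of the path at ωB97M-V/def2-TZVP//B3LYP-D3(BJ)/def2-SVP in the gas phase that comes to 89.8 kcal/mol.

Where do the products lie? Between the end points the geometry's own level has a 50.4 kcal/mol reaction energy in electronic energy between the minima at the two ends of the path at B3LYP-D3(BJ)/def2-SVP in the gas phase. The second level puts there a 48.4 kcal/mol reaction energy in electronic energy between the minima at the two ends of the path at B3LYP/def2-SVP//B3LYP-D3(BJ)/def2-SVP in the gas phase, and the third a 48.6 kcal/mol reaction energy in electronic energy between the minima at the two ends of the path at ωB97M-V/def2-TZVP//B3LYP-D3(BJ)/def2-SVP in the gas phase.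

What remains is each shift against the geometry's own level, in the same order. Going from B3LYP-D3(BJ)/def2-SVP to B3LYP/def2-SVP//B3LYP-D3(BJ)/def2-SVP, in electronic energy in the gas phase, moves the barrier, counted from the minimum at the reactant end of the path, by 0.1 kcal/mol, which counts as about the same.

Going from B3LYP-D3(BJ)/def2-SVP to ωB97M-V/def2-TZVP//B3LYP-D3(BJ)/def2-SVP, in electronic energy in the gas phase, moves the barrier, counted from the minimum at the reactant end of the path, by 0.2 kcal/mol, which counts as about the same.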